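`N#CC/[CH:4]=[S+:6]/[O-:3].C[C:1]#[C:2]c1ccoc1`

Two molecules meet. One holds a chain of three atoms, C4, S6 and O3 (`N#CC/[CH:4]=[S+:6]/[O-:3]`): C4 carries a hydrogen and the cyanomethyl group and is double-bonded to S6, and S6 is bonded to O3, with a formal positive charge on S6 and a formal negative charge on O3. The other is the alkyne `C[C:1]#[C:2]c1ccoc1`: C1 carries a methyl group and C2 carries the furyl ring.

Which ends can pair? The chain has two ends and the triple bond has two different carbons, which leaves two ways to join them. On path 2, C4-C2 and O3-C1 form, giving `C[C:1]1=[C:2](c2ccoc2)[C@@H:4](CC#N)[S:6][O:3]1`. On path 1, C4-C1 and O3-C2 form, giving `C[C:1]1=[C:2](c2ccoc2)[O:3][S:6][C@H:4]1CC#N`. Each product has a five-membered ring of C1, C2, C4, S6 and O3. In each, the C4-S6 double bond drops to a single bond and the C1-C2 triple bond drops to a double bond.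

What should decide between the two pairings? The forecaster reasoned that the bond from C4 would be the one that mattered. Attack at C1 should leave electron deficiency at C2, where the furyl ring could spread it through conjugation. Attack at C2 would put that deficiency on C1 with only a weak alkyl effect to help. The forecaster thought that the accepting orbital of the alkyne would have its larger coefficient on C1. The forecaster argued that path 1 would keep the furyl ring beside the small oxygen end. On path 2 the furyl ring and the cyanomethyl-bearing carbon would be forced onto adjacent ring atoms. The forecaster expected that path 1 would have the lower barrier by a clear but moderate gap.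

Now to the energies. Barriers are counted from the separated molecules; unless something else is named they are given in electronic energy, in the gas phase, at ωB97M-V/def2-TZVP//B3LYP-D3(BJ)/def2-SVP. As for the two barriers, the blind forecast that path 1 would have the lower barrier does not hold: the barrier in electronic energy above the separated molecules at ωB97M-V/def2-TZVP//B3LYP-D3(BJ)/def2-SVP in the gas phase on path 1, 22.4 kcal/mol, is higher than that on path 2, 19.5 kcal/mol. The blind forecast of 2.5 kcal/mol for the gap by which path 1 would lie below the other, both barriers taken in electronic energy above the separated molecules at ωB97M-V/def2-TZVP//B3LYP-D3(BJ)/def2-SVP in the gas phase, came out 5.4 kcal/mol too large.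

What do the two saddle points look like? On path 2 the reacting atoms form a ring of five atoms, and the optimised structure has lengths of 2.28 Å for C4-C2 and 2.09 Å for O3-C1 at the transition state of path 2. Bond orders are Wiberg bond orders in the IAO basis, at B3LYP-D3(BJ)/def2-SVP. C4-C2 has covered 31% of the way to its product bond order at the transition state of path 2, and O3-C1 has covered 29% of the way to its product bond order. At the transition state of path 2, C4-C2 and O3-C1 are about equally far along.

Path 1 has a ring of five reacting atoms at its saddle point as well, with lengths of 2.19 Å for C4-C1 and 2.28 Å for O3-C2 at the transition state of path 1. C4-C1 has covered 36% of the way to its product bond order, and O3-C2 has covered 23% of the way to its product bond order. How does each saddle point stand on its own path? The transition state is early in both paths.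

What about the two ring products? For these, the reaction energy in electronic energy between the separate, relaxed molecules of the two sides at ωB97M-V/def2-TZVP//B3LYP-D3(BJ)/def2-SVP in the gas phase on path 1, -54.1 kcal/mol, is higher than that on path 2, -55.7 kcal/mol.

Back at the two saddle points, the barrier in electronic energy above the separated molecules at ωB97M-V/def2-TZVP//B3LYP-D3(BJ)/def2-SVP in the gas phase of path 2 lies 2.9 kcal/mol below that of path 1. Path 2 is favoured over path 1, of the paths computed.

One last question remains: what do the energies of the geometry optimisations themselves give? Here the barrier in electronic energy above the separated molecules at B3LYP-D3(BJ)/def2-SVP in the gas phase on path 1, 12.2 kcal/mol, is higher than that on path 2, 9.5 kcal/mol.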